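The question: how high is the barrier of the step `C/[N:2]=[N+:5](\C)[N-:4]C(=O)C(F)(F)F.C1CC1[CH:1]=[CH2:8]>>C[N:2]1[N:5](C)[N:4](C(=O)C(F)(F)F)[C@@H:1](C2CC2)[CH2:8]1`, and on what does the number depend?

In the first molecule, N2 carries a methyl group and a double bond to N5. N5 carries a second methyl group and a formal positive charge, and N4 carries a formal negative charge and the trifluoroacetyl group. In the alkene, C1 carries the cyclopropyl group and C8 is a methylene end. N2-C8 and N4-C1 form. The product holds a five-membered ring of three nitrogens and two carbons. The step drawn here, read from left to right, is a 1,3-dipolar cycloaddition of an azimine to an alkene. The transition state treated here is exo.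

The forecaster reasoned that the acyl group strongly stabilises the dipole and that the alkene lacks any activating substituent. It expected a frontier orbital match of moderate quality, so it reasoned that the barrier should exceed that of a well-matched cycloaddition. Uneven bond formation should help keep the barrier from going further up. For the energy of the step, the forecaster reasoned that the alkene pi bond and the delocalised pi system of the dipole turn into new single bonds. The forecaster judged that the weak nitrogen-nitrogen bonds of the ring and the partly retained amide conjugation would shrink the gain below that of an all-carbon cycloaddition. It still expected a clearly exothermic step.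

Energies are given in electronic energy at ωB97M-V/def2-TZVP//B3LYP-D3(BJ)/def2-SVP in the gas phase, unless something else is named, and a barrier is counted from the separated molecules. The calculation gives a barrier of 11.3 kcal/mol in electronic energy above the separated molecules at ωB97M-V/def2-TZVP//B3LYP-D3(BJ)/def2-SVP in the gas phase. The blind forecast of 19.0 kcal/mol for the barrier in electronic energy above the separated molecules at ωB97M-V/def2-TZVP//B3LYP-D3(BJ)/def2-SVP in the gas phase came out 7.7 kcal/mol too high.

The same saddle point can be quoted in other kinds of energy. The first correction brings a barrier of 12.9 kcal/mol in electronic energy with zero-point energy above the separated molecules at ωB97M-V/def2-TZVP//B3LYP-D3(BJ)/def2-SVP in the gas phase. Next in line stands a barrier of 12.1 kcal/mol in enthalpy above the separated molecules at ωB97M-V/def2-TZVP//B3LYP-D3(BJ)/def2-SVP in the gas phase. The quantity that enters a rate constant is the thermal cost of going from the starting molecules to the saddle point. The calculation then arrives at a barrier of 27.6 kcal/mol in free energy (harmonic, 1 atm) above the separated molecules at ωB97M-V/def2-TZVP//B3LYP-D3(BJ)/def2-SVP in the gas phase. The treatment of the low modes comes next, with a barrier of 27.6 kcal/mol in free energy (low modes after Grimme, 1 atm) above the separated molecules at ωB97M-V/def2-TZVP//B3LYP-D3(BJ)/def2-SVP in the gas phase. The standard state comes last, with a barrier of 25.7 kcal/mol in free energy (harmonic, 1 M) above the separated molecules at ωB97M-V/def2-TZVP//B3LYP-D3(BJ)/def2-SVP in the gas phase and a barrier of 25.7 kcal/mol in free energy (low modes after Grimme, 1 M) above the separated molecules at ωB97M-V/def2-TZVP//B3LYP-D3(BJ)/def2-SVP in the gas phase.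

The level of theory can be varied as well. Keeping the structures of the saddle point and of the minima on both sides as B3LYP-D3(BJ)/def2-SVP gave them, the barrier in electronic energy above the separated molecules in the gas phase is 2.4 kcal/mol at B3LYP-D3(BJ)/def2-SVP, 12.1 kcal/mol at B3LYP/6-31G(d), 2.0 kcal/mol at PBE0-D3(BJ)/def2-SVP, 6.0 kcal/mol at ωB97X-D/def2-SVP and 11.3 kcal/mol at ωB97M-V/def2-TZVP. Set against the geometry's own level, the picture for each is this: in electronic energy in the gas phase, the change from B3LYP-D3(BJ)/def2-SVP to B3LYP/6-31G(d)//B3LYP-D3(BJ)/def2-SVP raises the barrier, counted from the separated molecules, by 9.7 kcal/mol. For the range-separated functional, in electronic energy in the gas phase, the change from B3LYP-D3(BJ)/def2-SVP to ωB97X-D/def2-SVP//B3LYP-D3(BJ)/def2-SVP raises the barrier, counted from the separated molecules, by 3.6 kcal/mol. In electronic energy in the gas phase, the change from B3LYP-D3(BJ)/def2-SVP to PBE0-D3(BJ)/def2-SVP//B3LYP-D3(BJ)/def2-SVP moves the barrier, counted from the separated molecules, by 0.4 kcal/mol, which counts as about the same.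

Last comes where the step leads. The path ends with a reaction energy of -32.1 kcal/mol in electronic energy between the minima at the two ends of the path at ωB97M-V/def2-TZVP//B3LYP-D3(BJ)/def2-SVP in the gas phase. The geometry's own level has a reaction energy of -28.1 kcal/mol in electronic energy between the minima at the two ends of the path at B3LYP-D3(BJ)/def2-SVP in the gas phase. The calculation also yields a reaction energy of -47.6 kcal/mol in electronic energy between the separate, relaxed molecules of the two sides at ωB97M-V/def2-TZVP//B3LYP-D3(BJ)/def2-SVP in the gas phase. The blind forecast of -28.0 kcal/mol for the reaction energy in electronic energy between the separate, relaxed molecules of the two sides at ωB97M-V/def2-TZVP//B3LYP-D3(BJ)/def2-SVP in the gas phase came out 19.6 kcal/mol too high.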